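Start with the drawing, and ask of it only what it can answer: `COC(OC)[C:9]1=[CH:3][CH:6]=[CH:2][C@@:7]1(C)[CH:4]=O>>COC(OC)[C@:9]1([CH:4]=O)[CH:3]=[CH:6][CH:2]=[C:7]1C`. On the left, C7 is a ring carbon that carries a methyl group and a formyl group, whose carbon is C4. Its ring neighbour C9 carries a dimethoxymethyl group and is drawn with a double bond to C3. The ring holds five carbons: C9, C3, C6, C2 and C7. On the right, the formyl group stands on C9 beside the dimethoxymethyl group, and C7 keeps its methyl group.

What must change? C4-C9 forms and C4-C7 breaks. Around the ring, C7-C2 rises to a double bond and C3-C6 rises to a double bond. C9-C3 drops to a single bond, and C6-C2 drops to a single bond. The step drawn here, read from left to right, is a [1,5]-sigmatropic shift of an acyl group around a cyclopentadiene ring.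

Structures as drawn carry no energy. What has to be known? How high is the barrier for taking C4 from C7 to C9? How much does that figure depend on the level that produced it? And where does the product stand against the reactant?

The saddle point and the minima on both sides were optimised at B3LYP-D3(BJ)/def2-SVP, and every other level here is a single point on those structures. The level is B3LYP-D3(BJ)/def2-SVP in the gas phase, the energies are given in electronic energy and a barrier is counted from the reactant at its lowest located minimum, unless something else is named.

The first answer comes from the geometry's own level: the step has a 25.1 kcal/mol barrier at B3LYP-D3(BJ)/def2-SVP in the gas phase, in electronic energy, above the reactant at its lowest located minimum. Is that figure tied to one basis set? A second basis set gives the step a 25.3 kcal/mol barrier at B3LYP-D3(BJ)/6-31G(d)//B3LYP-D3(BJ)/def2-SVP in the gas phase, in electronic energy, above the reactant at its lowest located minimum. What of a different method altogether? The step then has a 25.8 kcal/mol barrier at M06-2X/def2-TZVP//B3LYP-D3(BJ)/def2-SVP in the gas phase, in electronic energy, above the reactant at its lowest located minimum. A third method comes with two basis sets, and the first of them yields a 26.7 kcal/mol barrier at ωB97X-D/6-311+G(d,p)//B3LYP-D3(BJ)/def2-SVP in the gas phase, in electronic energy, above the reactant at its lowest located minimum. The second yields a 26.9 kcal/mol barrier at ωB97X-D/def2-TZVP//B3LYP-D3(BJ)/def2-SVP in the gas phase, in electronic energy, above the reactant at its lowest located minimum.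

Now the two ends of the step, in the same sequence of levels. It begins with a reaction energy of -0.2 kcal/mol at B3LYP-D3(BJ)/def2-SVP in the gas phase, in electronic energy, between the reactant and the product, each at its lowest located minimum. Then comes a reaction energy of -0.1 kcal/mol at B3LYP-D3(BJ)/6-31G(d)//B3LYP-D3(BJ)/def2-SVP in the gas phase, in electronic energy, between the reactant and the product, each at its lowest located minimum. Next stands a reaction energy of -0.5 kcal/mol at M06-2X/def2-TZVP//B3LYP-D3(BJ)/def2-SVP in the gas phase, in electronic energy, between the reactant and the product, each at its lowest located minimum. The last pair is a reaction energy of -0.1 kcal/mol at ωB97X-D/6-311+G(d,p)//B3LYP-D3(BJ)/def2-SVP in the gas phase, in electronic energy, between the reactant and the product, each at its lowest located minimum and a reaction energy of -0.1 kcal/mol at ωB97X-D/def2-TZVP//B3LYP-D3(BJ)/def2-SVP in the gas phase, in electronic energy, between the reactant and the product, each at its lowest located minimum.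

What remains is the size of each shift in the barrier, taken in the same order. Set against B3LYP-D3(BJ)/def2-SVP, B3LYP-D3(BJ)/6-31G(d)//B3LYP-D3(BJ)/def2-SVP moves the barrier, counted from the reactant at its lowest located minimum, by 0.2 kcal/mol: the two values count as about the same; both barriers are in electronic energy in the gas phase. Turning to the next level, set against B3LYP-D3(BJ)/def2-SVP, M06-2X/def2-TZVP//B3LYP-D3(BJ)/def2-SVP moves the barrier, counted from the reactant at its lowest located minimum, by 0.7 kcal/mol: the two values count as about the same; both barriers are in electronic energy in the gas phase. For the first of the remaining pair, set against B3LYP-D3(BJ)/def2-SVP, ωB97X-D/6-311+G(d,p)//B3LYP-D3(BJ)/def2-SVP raises the barrier, counted from the reactant at its lowest located minimum, by 1.6 kcal/mol; both barriers are in electronic energy in the gas phase. Finally, set against B3LYP-D3(BJ)/def2-SVP, ωB97X-D/def2-TZVP//B3LYP-D3(BJ)/def2-SVP raises the barrier, counted from the reactant at its lowest located minimum, by 1.8 kcal/mol; both barriers are in electronic energy in the gas phase.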